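`C[N+:8](=[CH2:3])[N-:1]C(=O)C(F)(F)F.Clc1cccc([C:7]#[CH:9])c1>>C[N:8]1[CH2:3][C:7](c2cccc(Cl)c2)=[CH:9][N:1]1C(=O)C(F)(F)F`

`COC(=O)[N-:1][N+:8](C)=[CH2:3].Clc1cccc([C:7]#[CH:9])c1>>COC(=O)[N:1]1[N:8](C)[CH2:3][C:7](c2cccc(Cl)c2)=[CH:9]1`

One class holds both reactions shown: taken from left to right as drawn, either one is a 1,3-dipolar cycloaddition of an azomethine imine to an alkyne.

One swap separates the two: the carbonyl carbon bonded to N1 carries a trifluoromethyl group in the trifluoromethyl member and a methoxy group in the methoxy member. Left-hand side, each member: two separate molecules. One is the azomethine imine, with N8 formally positive and double-bonded to the methylene carbon C3, and N1 formally negative. The other is the aryl alkyne, with a triple bond between C7, which bears the chlorophenyl ring, and the terminal carbon C9. Right-hand side, each member: one neutral molecule with no formal charges, built around a five-membered ring that holds two adjacent nitrogens. The bond changes are the same in both members. New on the right-hand side are C3-C7 and N1-C9, two bonds that the left-hand side lacks. C3-N8 drops to a single bond. C7-C9 goes from triple to double, and that double bond now lies in the ring. No pair of atoms loses its bond outright. Now the swapped group: it sits one atom away from N1, with the carbonyl carbon standing between them, on the left-hand and right-hand sides alike.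

The level B3LYP-D3(BJ)/def2-SVP and the gas phase are common to the four reaction energies; for both members the reaction energy is taken between the separate, relaxed molecules of the two sides, right-hand side less left-hand side; neither kind of energy has structures of its own: structures and harmonic frequencies are those of B3LYP-D3(BJ)/def2-SVP; lower means more negative or less positive, and a lower member is named only where the two differ by more than 1.0 kcal/mol; a molecule's zero-point-corrected energy takes in, beside the electronic energy, the energy that its harmonic vibrations keep at absolute zero. For the reaction energy in electronic energy the calculation returns -62.0 kcal/mol for the trifluoromethyl member and -70.3 kcal/mol for the methoxy member: a difference of 8.3 kcal/mol, and the methoxy member lies lower. The trifluoromethyl member has a reaction energy of -57.9 kcal/mol in the zero-point-corrected energy, the methoxy member one of -65.9 kcal/mol: the methoxy member is lower in reaction energy by 8.0 kcal/mol. The difference, the methoxy member's reaction energy less the trifluoromethyl member's, is itself a reaction energy: that of a formal exchange, the methoxy member's reaction run forwards and the trifluoromethyl member's run backwards. As the kind of energy changes, the trifluoromethyl member's reaction energy shifts by +4.1 kcal/mol, the methoxy member's by +4.4 kcal/mol: the difference goes from -8.3 kcal/mol to -8.0 kcal/mol, a change of 0.3 kcal/mol. From 257 reactions of this class 263 pairs were formed and counted: a pair's difference changes by a median of 0.1 kcal/mol, against 4.4 kcal/mol for a reaction energy alone, both as sizes; in eight pairs out of ten the change is 0.3 kcal/mol or less; ranking is possible in electronic energy for 197 pairs: in the zero-point-corrected energy the ranking comes out the same in 194, opposite in none, too close to call in 3; the pairs counted for the class include this pair. For a pair of the class that was not counted, no correction is applied: the difference in electronic energy is taken over in the zero-point-corrected energy, and eight times out of ten that misses by 0.3 kcal/mol or less; the ranking is kept in 194 of 197 ranked pairs; for a single reaction energy the median shift is 4.4 kcal/mol: at least twice a difference's 0.1 kcal/mol; the accuracy of the harmonic treatment is not what these counts test. This pair: a change of 0.3 kcal/mol in the difference, within the 0.3 kcal/mol that covers eight pairs in ten; and the methoxy member keeps the lower reaction energy from electronic energy to the zero-point-corrected energy.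

How often such an estimate holds was counted on some computed cases of the class; for further cases it may hold less often.

B3LYP-D3(BJ)/def2-SVP puts the electronic reaction energies too low: on the same geometries ωB97M-V/def2-TZVP gives -58.8 kcal/mol for the trifluoromethyl member and -68.0 kcal/mol for the methoxy member.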